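Let us put the two reactants side by side and read them as drawn. The hydroxy member is `C[C:6](N/[C:2](C)=[CH:8]/O)=[O:9]` and the methyl member is `C[C:6](N/[C:2](C)=[CH:8]/C)=[O:9]`. Each is one chain in which a nitrogen joins the carbonyl carbon C6 to the alkene carbon C2. C6 carries a methyl group and the double bond to O9; C2 carries a methyl group and the double bond to C8. The one thing that varies is the group on C8, an atom that itself receives a new bond.

In the products, `C[C@:6]12N[C@@:2]1(C)[C@H:8](O)[O:9]2` and `C[C:6]12N[C:2]1(C)[CH:8](C)[O:9]2`, two bonds are new. C6-C2 forms, which gives a three-membered ring through the nitrogen. C8-O9 forms, which gives a four-membered ring made of C6, C2, C8 and O9. C2-C8 drops to a single bond, and C6-O9 drops to a single bond. The four reacting atoms make a ring of four at the saddle point.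

What would one expect from the change on C8? The forecaster reasoned that C6 is the electrophilic end and would need electron density at C2. It thought that the nitrogen pushes density toward C8 instead, the carbon that should take a bond from O9. The forecaster argued that a hydroxy lone pair on C8 would push density back onto C2 and should leave C8 a better partner for O9. A methyl group was expected to do none of this. The forecaster also pictured two oxygens on C8 as something that would stabilise the transition state. It concluded that the hydroxy member should have the lower barrier, by an amount it expected to be small against the barrier itself.

Now we need energies, and we fix the convention: energies are given in electronic energy at B3LYP-D3/TZVP in the gas phase, unless something else is named, and a barrier is counted from the reactant as the data set optimised it on its own. The energies are the RGD1 data set's own, at B3LYP-D3/TZVP; the set assigned each saddle point to its reaction with a trained classifier and reports no path followed from any of them at a DFT level; bond orders and charges are ours, at B3LYP-D3(BJ)/def2-SVP on the data set's geometries. The calculation gives the effect of the change directly: the barrier in electronic energy at B3LYP-D3/TZVP in the gas phase (above the reactant as the data set optimised it on its own) of the hydroxy member lies 10.3 kcal/mol below that of the methyl member. On which member lies below: the blind forecast that the hydroxy member would have the lower barrier holds: the barrier in electronic energy at B3LYP-D3/TZVP in the gas phase (above the reactant as the data set optimised it on its own) for the methyl member, 89.2 kcal/mol, is higher than that for the hydroxy member, 78.9 kcal/mol. On the size of the gap: the blind forecast of 4.0 kcal/mol for the gap by which the hydroxy member would lie below the other, both barriers taken in electronic energy at B3LYP-D3/TZVP in the gas phase (above the reactant as the data set optimised it on its own), came out 6.3 kcal/mol too small.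

Next we look at where each step arrives. The calculation finds that the reaction energy in electronic energy at B3LYP-D3/TZVP in the gas phase (between the molecules of the two sides, each as the data set optimised it on its own) for the hydroxy member, 44.5 kcal/mol, is lower than that for the methyl member, 48.9 kcal/mol.

Then the two saddle points, one bond at a time. The group stands on C8. We take its new bond to O9 and the calculation gives this: C8-O9 at the transition state of the methyl member, 2.06 Å, is shorter than that bond at the transition state of the hydroxy member, 2.14 Å. For the other new bond, C6-C2 at the transition state of the hydroxy member, 1.65 Å, is shorter than that bond at the transition state of the methyl member, 1.69 Å.

For how far the bonds have changed we need a definition: bond orders are Wiberg bond orders in the IAO basis, at B3LYP-D3(BJ)/def2-SVP on the data set's geometries. On the average of the two new bonds, the mean share of their change in bond order that the two forming bonds have made at the transition state of the methyl member, 51%, and that at the transition state of the hydroxy member, 49%, are about the same, and the transition state is central in both members. On how evenly the bonds change, the synchronicity at the transition state of the hydroxy member, 0.59, is smaller than that at the transition state of the methyl member, 0.77. Within the hydroxy member, at the transition state of the hydroxy member, C6-C2 is further along than C8-O9.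

Which C8-O9 distance goes with which barrier in this pair?

In this pair the lower barrier in electronic energy at B3LYP-D3/TZVP in the gas phase goes with the longer C8-O9 distance at the transition state.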